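`C[B:5](c1cc(F)cc(F)c1)[CH2:9][C:6]#[N:1]`

What stands on the page? B5 is a three-coordinate boron that carries a methyl group, a difluorophenyl ring and the methylene carbon C9. C9 is bonded to C6, the carbon of the cyano group, and N1 is the nitrogen at the far end of that group. The step is drawn as `C[B:5](c1cc(F)cc(F)c1)[CH2:9][C:6]#[N:1]>>C[B:5](c1cc(F)cc(F)c1)[N:1]=[C:6]=[CH2:9]`.

The step drawn here, read from left to right, is a 1,3 shift of boron from carbon to nitrogen in alpha-boryl nitriles.

On the drawn structures, B5-N1 forms and B5-C9 breaks. C9-C6 gains double-bond character, and C6-N1 drops to a double bond. The methyl group and the difluorophenyl ring stay on B5 on both sides.

What should one look for, given these structures alone? One would expect the empty orbital of the three-coordinate boron to accept the nitrogen lone pair. The forecaster judged the geometry of the linear nitrile to be the difficulty of the step. It reasoned that the loss of the nitrile triple bond would add to that difficulty. The forecaster guessed a figure for the barrier as well. The forecaster expected the transition state to sit midway. It reasoned that boron must pull away from C9 before it can reach N1, so B5-C9 should change before B5-N1. The forecaster pictured a single saddle with no hidden intermediate.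

Each of these claims needs testing against the calculation. Unless the sentence names something else, read every energy as electronic energy at B3LYP-D3(BJ)/def2-SVP in the gas phase and every barrier as measured from the minimum at the reactant end of the path. By bond order is meant the Wiberg bond order in the IAO basis.

How far does N1 stand from B5 at the near end of the stretch? 1% into the stretch of the path in which the bonds change, the electronic energy at B3LYP-D3(BJ)/def2-SVP in the gas phase stands at 8.7 kcal/mol above the minimum at the reactant end of the path; B5-N1 is 2.71 Å long (bond order 0.10), B5-C9 is 1.61 Å long (0.89).

Is there one saddle ahead, or a stop on the way? The blind forecast that the path would run in one stage holds: the path has a single stage.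

Where does the transition state lie? The transition state is reached at 49% of the stretch of the path in which the bonds change.

How far have the bonds come at that saddle? The blind forecast that the transition state would be central holds: judged by how far the bond changes have come at the transition state, 54% on average (under 40% early, over 60% late), the transition state is central; the per cent of the stretch says where it lies on the way, which is another measure.

How high is the saddle? The calculation gives a barrier that comes to 25.5 kcal/mol above the minimum at the reactant end of the path, in electronic energy at ωB97M-V/def2-TZVP//B3LYP-D3(BJ)/def2-SVP in the gas phase. Beside it stands a barrier that comes to 26.2 kcal/mol above the minimum at the reactant end of the path, in electronic energy at B3LYP-D3(BJ)/def2-SVP in the gas phase. The blind forecast of 25.0 kcal/mol for the barrier in electronic energy above the minimum at the reactant end of the path at B3LYP-D3(BJ)/def2-SVP in the gas phase turned out 1.2 kcal/mol too low, which counts as a hit.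

Do B5-C9 and B5-N1 change together or one after the other? B5-C9 is half changed at 44% of the stretch of the path in which the bonds change, and B5-N1 is half changed at 51% of that stretch. The blind forecast that B5-C9 would change before B5-N1 along the path has the numbers leaning in its favour: they put B5-C9 ahead, though not by enough on every measure for a firm call.

Look at B5 once more, near the close of the stretch: what ties it to N1, and what to C9? 99% into the stretch of the path in which the bonds change, the electronic energy at B3LYP-D3(BJ)/def2-SVP in the gas phase stands at 9.9 kcal/mol above the minimum at the reactant end of the path; B5-N1 is 1.48 Å long (bond order 0.99), B5-C9 is 3.11 Å long (0.04).

The path goes on beyond the point at 99% of that stretch: the energy there is still 18.3 kcal/mol above the minimum at the product end of the path. Last comes a reaction energy of -8.4 kcal/mol between the minima at the two ends of the path, in electronic energy at B3LYP-D3(BJ)/def2-SVP in the gas phase.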